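What do the drawn structures say before any energy is known? The diene `CC(=O)O/[CH:7]=[CH:9]/[CH:3]=[CH2:5]` carries an acetoxy group, bound through its oxygen, on C7, while C5 is a plain methylene end. The alkene `O=C[C:1](Br)=[CH2:6]` carries bromine and a formyl group on C1, and C6 is again a methylene end. The new bonds are C5-C6 and C7-C1, so a six-membered ring closes, as in `CC(=O)O[C@@H:7]1[CH:9]=[CH:3][CH2:5][CH2:6][C@:1]1(Br)C=O`. C3-C9 rises to a double bond. C5-C3, C9-C7 and C6-C1 each drop to a single bond. At the saddle point the reacting atoms form a ring of six atoms, in the endo shape, with the formyl group s-cis to the C6-C1 double bond.

How high would one place the climb from this alone? The forecaster reasoned that the ester oxygen on C7 acts as a donor toward the diene. It reasoned that the formyl group and the bromine draw electrons out of the alkene, so that the barrier should lie below that of unsubstituted partners. The forecaster expected the quaternary C1 to take back a part of that help. The forecaster argued that two pi bonds are traded for two sigma bonds, so the reaction should release much energy, and it thought that the substituted C1 would temper this release.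

A barrier means nothing until its convention is fixed: what follows is electronic energy at ωB97M-V/def2-TZVP on geometries from B3LYP-D3(BJ)/def2-SVP in the gas phase wherever nothing else is named, with each barrier counted from the separated molecules. In that convention the saddle point has a barrier in electronic energy above the separated molecules at ωB97M-V/def2-TZVP//B3LYP-D3(BJ)/def2-SVP in the gas phase that comes to 14.0 kcal/mol. On the height of the climb, the blind forecast of 16.0 kcal/mol for the barrier in electronic energy above the separated molecules at ωB97M-V/def2-TZVP//B3LYP-D3(BJ)/def2-SVP in the gas phase came out 2.0 kcal/mol too high, which counts as a hit. Across the whole step the calculation finds a reaction energy of -48.0 kcal/mol in electronic energy between the separate, relaxed molecules of the two sides at ωB97M-V/def2-TZVP//B3LYP-D3(BJ)/def2-SVP in the gas phase. The blind forecast of -38.0 kcal/mol for the reaction energy in electronic energy between the separate, relaxed molecules of the two sides at ωB97M-V/def2-TZVP//B3LYP-D3(BJ)/def2-SVP in the gas phase came out 10.0 kcal/mol too high.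

Which kind of energy is meant? With vibrations included, going from electronic energy to electronic energy with zero-point energy at B3LYP-D3(BJ)/def2-SVP in the gas phase raises the barrier, counted from the separated molecules, by 1.7 kcal/mol. Next, going from electronic energy to enthalpy at B3LYP-D3(BJ)/def2-SVP in the gas phase raises the barrier, counted from the separated molecules, by 1.1 kcal/mol. Then, going from electronic energy to free energy (harmonic, 1 atm) at B3LYP-D3(BJ)/def2-SVP in the gas phase raises the barrier, counted from the separated molecules, by 15.1 kcal/mol. What remains to be fixed is the standard state, the agreed concentration or pressure at which every species is counted. With the low modes treated and that state chosen, the same saddle point stands at a barrier in free energy (low modes after Grimme, 1 M) above the separated molecules at ωB97M-V/def2-TZVP//B3LYP-D3(BJ)/def2-SVP in the gas phase that comes to 28.2 kcal/mol.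

From where is the count taken? Starting at the complex, the calculation yields a barrier in electronic energy above the complex of the two partners at ωB97M-V/def2-TZVP//B3LYP-D3(BJ)/def2-SVP in the gas phase that comes to 16.2 kcal/mol.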